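Let us put the step on the board: `N1(C(=S)N(c2cnc([c:7]c2)OC[CH:2]=[CH2:1])C2(C1=O)CCC2)c1cnc(C#N)c(C(F)(F)F)c1>>C12(CCC1)N(c1cnc3OC[CH:2][CH2:1][c:7]3c1)C(=S)N(C2=O)c1cc(c(C#N)nc1)C(F)(F)F`. C7 is a carbon of the pyridine ring and carries the unpaired electron. Its neighbour on one side bears the oxygen of the allyl ether, and its neighbour on the other side is a ring carbon with one hydrogen. From that oxygen, a methylene group links to C2, and C2 is doubly bonded to C1, the terminal methylene carbon. The cyano and trifluoromethyl groups stand on the other pyridine ring, several bonds removed from C7.

Now the bonds. C1-C7 forms and closes the new ring. C1-C2 drops to a single bond, and in the product the unpaired electron stands on C2. The drawing shows a closure of a six-membered ring by an aryl radical on an allyl group.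

How close are C1 and C7 at the saddle point? And how far has C1-C2 stretched there, compared with the reactant? For the double bond, the calculation returns C1-C2 at 1.32 Å in the path's first minimum. The transition state shows C1-C7 measuring 2.31 Å in the transition state, alongside C1-C2 measuring 1.35 Å at the transition state. The product structure has a C1-C7 length of 1.51 Å at the path's product end and C1-C2 measuring 1.48 Å at the path's product end.

How large is the barrier, and where does the step finish? For the energies, numbers mean gas-phase electronic energy, counted from the starting minimum. Both energies and geometries are those of OrbMol v2 (a neural network potential). The calculation arrives at a barrier that comes to 6.0 kcal/mol. Next comes a reaction energy of -38.8 kcal/mol from one end of the path to the other. The path was traced from one starting conformer. The potential stands in for ωB97M-V/def2-TZVPD.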